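In `CC(C)(C=O)[C:6]#[CH:9].C[S:1][OH:4]>>CC(C)(C=O)/[CH:6]=[CH:9]/[S@@:1](C)=[O:4]`, the alkyne carbon C6 carries a quaternary carbon bearing two methyl groups and an aldehyde group, and the alkyne carbon C9 carries a single hydrogen. On the other partner, S1 bears a methyl group and O4, and O4 bears H4. Two bonds must form, C6-H4 and C9-S1, and O4-H4 breaks; C6-C9 is a triple bond on the left of the arrow and a double bond on the right, and S1-O4 goes from a single to a double bond. The step drawn here, read from left to right, is a syn addition of a sulfenic acid to an alkyne over five centres, giving the vinyl sulfoxide.

How high is the barrier of this one saddle point? Which value belongs to each kind of energy, and from which zero does the count start?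

Throughout, energies are given in electronic energy at ωB97M-V/def2-TZVP//B3LYP-D3(BJ)/def2-SVP in the gas phase and a barrier is counted from the separated molecules, unless something else is named. The calculation assigns the step a barrier of 13.4 kcal/mol above the separated molecules, in electronic energy at ωB97M-V/def2-TZVP//B3LYP-D3(BJ)/def2-SVP in the gas phase. The next kind of energy brings a barrier of 12.1 kcal/mol above the separated molecules, in electronic energy with zero-point energy at ωB97M-V/def2-TZVP//B3LYP-D3(BJ)/def2-SVP in the gas phase. The enthalpy of activation is the difference in enthalpy between the transition state and the starting point, a quantity that adds thermal energy and the pressure-volume term to the electronic and zero-point energy. For this quantity the step has a barrier of 11.5 kcal/mol above the separated molecules, in enthalpy at ωB97M-V/def2-TZVP//B3LYP-D3(BJ)/def2-SVP in the gas phase. The free energy then leads to a barrier of 24.1 kcal/mol above the separated molecules, in free energy (harmonic, 1 atm) at ωB97M-V/def2-TZVP//B3LYP-D3(BJ)/def2-SVP in the gas phase. The treatment of the low modes is a further choice, and it brings a barrier of 25.0 kcal/mol above the separated molecules, in free energy (low modes after Grimme, 1 atm) at ωB97M-V/def2-TZVP//B3LYP-D3(BJ)/def2-SVP in the gas phase. The standard state is the remaining choice. With the harmonic treatment it leads to a barrier of 22.2 kcal/mol above the separated molecules, in free energy (harmonic, 1 M) at ωB97M-V/def2-TZVP//B3LYP-D3(BJ)/def2-SVP in the gas phase. With the low modes treated as before, the step has a barrier of 23.1 kcal/mol above the separated molecules, in free energy (low modes after Grimme, 1 M) at ωB97M-V/def2-TZVP//B3LYP-D3(BJ)/def2-SVP in the gas phase.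

From where is the barrier counted? All of these values start from the separated molecules. The two partners also form a complex, and the count can begin there instead. This second count yields a barrier of 19.6 kcal/mol above the complex of the two partners, in electronic energy at ωB97M-V/def2-TZVP//B3LYP-D3(BJ)/def2-SVP in the gas phase. The same zero brings a barrier of 16.2 kcal/mol above the complex of the two partners, in enthalpy at ωB97M-V/def2-TZVP//B3LYP-D3(BJ)/def2-SVP in the gas phase. For the free energy it brings a barrier of 18.6 kcal/mol above the complex of the two partners, in free energy (low modes after Grimme, 1 atm) at ωB97M-V/def2-TZVP//B3LYP-D3(BJ)/def2-SVP in the gas phase.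

How far apart do the two zeros lie? Counted from the complex of the two partners the barrier in electronic energy at B3LYP-D3(BJ)/def2-SVP in the gas phase is 9.4 kcal/mol higher than counted from the separated molecules. One caution: in a basis of this size each partner borrows the other's basis functions once the two are close, which lowers the complex and the transition state by a few kcal/mol against the separated molecules (basis-set superposition).

What remains is where the step leads. The step has a reaction energy of -16.4 kcal/mol between the minima at the two ends of the path, in electronic energy at B3LYP-D3(BJ)/def2-SVP in the gas phase. The path ends with a reaction energy of -24.6 kcal/mol between the minima at the two ends of the path, in electronic energy at ωB97M-V/def2-TZVP//B3LYP-D3(BJ)/def2-SVP in the gas phase.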